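`c1ccc(O[C:8]([CH:9]=[C:10]=[O:6])=[O:2])cc1.C[CH:4]=[O:7]>>C[C@@H:4]1[O:2][C:8](Oc2ccccc2)=[CH:9][C:10](=[O:6])[O:7]1`

`c1cc([C:8]([CH:9]=[C:10]=[O:6])=[O:2])ccn1.C[CH:4]=[O:7]>>C[C@H:4]1[O:2][C:8](c2ccncc2)=[CH:9][C:10](=[O:6])[O:7]1`

Read from left to right, both reactions drawn here are of one class: each is a [4+2] cycloaddition of an alpha-oxoketene with a carbonyl compound to a 1,3-dioxin-4-one.

One change separates the two drawings: the group on C8 is phenoxy in the phenoxy member and 4-pyridyl in the 4-pyridyl member. In the phenoxy member that group is tied to C8 through its oxygen, and C8 is an ester carbonyl carbon. In the 4-pyridyl member it is tied through the ring carbon opposite the ring nitrogen, and C8 is a ketone carbonyl carbon. The rest is shared. Each ketene runs O2, C8, C9, C10, with O6 on C10 as the ketene oxygen. The partner in both is acetaldehyde: C4 carries a methyl group and is double-bonded to O7.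

Two bonds form, O2-C4 and C10-O7. Nothing drawn breaks outright. O2-C8, C9-C10 and C4-O7 each drop to a single bond, and C8-C9 rises to a double bond.

Where the group sits, then: on C8, an atom that makes neither new bond, directly next to O2, which does. C8 keeps its bond to the group throughout.

Each product has a six-membered ring. Going round it: C4, O2, C8, C9, C10, O7, and back to C4. C4 holds the methyl group, C8 holds the varied group, and O6 stands outside the ring as the carbonyl oxygen on C10.

Both levels are asked on one set of geometries, optimised at B3LYP-D3(BJ)/def2-SVP; every barrier below is an electronic energy in the gas phase; the two barriers have one kind of zero: the separated molecules; at 1.0 kcal/mol or less a gap counts as too close to call.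

The phenoxy member's barrier stands at 4.6 kcal/mol and the 4-pyridyl member's at 2.9 kcal/mol at M06-2X/def2-TZVP: the two lie 1.7 kcal/mol apart, and the 4-pyridyl member has the lower barrier.

The phenoxy member comes to a barrier of 3.3 kcal/mol at ωB97M-V/def2-TZVP, the 4-pyridyl member to one of 2.0 kcal/mol; between the two lies a gap of 1.3 kcal/mol, the 4-pyridyl member being the lower.

The barriers move by -1.3 kcal/mol for the phenoxy member and by -0.9 kcal/mol for the 4-pyridyl member between M06-2X/def2-TZVP and ωB97M-V/def2-TZVP; with its sign, as the 4-pyridyl member's barrier less the phenoxy member's, the gap reads -1.7 kcal/mol and then -1.3 kcal/mol: a move of 0.4 kcal/mol.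

Across 628 counted pairs of 377 reactions in this class, barriers move by 1.3 kcal/mol in the median, gaps by 0.3 kcal/mol, each taken without its sign; in eight of ten pairs the gap moves by 0.6 kcal/mol at most; of the 302 pairs whose gap is called at M06-2X/def2-TZVP, the order is kept at ωB97M-V/def2-TZVP by 245, turned round by none and too close to call for 57; this pair is one of those counted.

With a further pair of the class in view, the gap at ωB97M-V/def2-TZVP is usually found within 0.6 kcal/mol of the gap at M06-2X/def2-TZVP; a barrier by itself moves by 1.3 kcal/mol in the median, at least twice as far as a gap (0.3 kcal/mol); what is counted is how the change of level carries through a pair, not the error of either level.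

With 0.4 kcal/mol, the move of this pair's gap lies within the 0.6 kcal/mol that eight of ten keep; the pair's order holds: the 4-pyridyl member has the lower barrier at M06-2X/def2-TZVP and at ωB97M-V/def2-TZVP.

How often such an estimate holds was counted on some computed cases of the class; for further cases it may hold less often.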